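`Brc1ccc(/[CH:6]=[CH:9]\[CH2:1][O:7][CH:8]=[CH2:2])cc1`

Six atoms carry all the change here, and they can be read as a ring: C1, O7, C8, C2, C6 and C9. In the starting ether `Brc1ccc(/[CH:6]=[CH:9]\[CH2:1][O:7][CH:8]=[CH2:2])cc1` five of the six links of that ring are already bonds. C1 is the methylene group next to the oxygen, O7 ties it to the vinyl carbons C8 and C2, and on the other side C1 is bonded to C9, which is double-bonded to C6, the carbon that bears the bromophenyl ring. The only gap in the ring lies between the two ends, C2 and C6.

The product is the aldehyde `Brc1ccc([C@@H:6]([CH2:2][CH:8]=[O:7])[CH:9]=[CH2:1])cc1`. Reading from one drawing to the other, C2-C6 forms and O7-C1 breaks. Around them the double bonds move over by one place. C8-O7 rises to a double bond, giving the aldehyde group. C1-C9 rises to a double bond, giving the terminal vinyl group. C2-C8 drops to a single bond. C9-C6 drops to a single bond. C6 ends up as a stereocentre with four different neighbours.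

The fork is a matter of shape alone. Both paths start from the same ether, change the same six bonds and end at the same aldehyde. At the transition state the reacting atoms form a ring of six atoms, and that ring was located in two shapes, one called boat and one called chair. What is open, then? How high is the barrier for each shape? Which of the two main bonds has come further at the top, the breaking one or the forming one? And do the six bonds change evenly?

Bonds come before energies. For all that touches on bond change, bond orders are Wiberg bond orders in the IAO basis, at B3LYP-D3(BJ)/def2-SVP. On the boat path, at the boat transition state, O7-C1 is further along than C2-C6. On the chair path, at the chair transition state, O7-C1 is further along than C2-C6. As for where the top lies between the two ends of the reaction, the transition state is central in both paths. Set side by side, the two paths are about the same in the mean share of their change in bond order that the two forming and breaking bonds have made, the share of its change in bond order that C2-C6 has made and the share of its change in bond order that O7-C1 has made, all at the transition state. One measure of evenness does separate the two shapes: the synchronicity at the boat transition state, 0.59, is smaller than that at the chair transition state, 0.66.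

Now the energies, and the convention has to be stated once: the level is ωB97M-V/def2-TZVP//B3LYP-D3(BJ)/def2-SVP in the gas phase and the energies are given in electronic energy, unless something else is named; a barrier is counted from the reactant at its lowest located minimum. The two paths share both end points, and in the calculation the reaction energy in electronic energy between the separate, relaxed molecules of the two sides at ωB97M-V/def2-TZVP//B3LYP-D3(BJ)/def2-SVP in the gas phase on the boat path, -15.7 kcal/mol, and that on the chair path, -15.7 kcal/mol, are about the same. What is left to ask about is the height of the two tops above the common starting ether. At the level of the geometries themselves, the barrier in electronic energy above the reactant at its lowest located minimum at B3LYP-D3(BJ)/def2-SVP in the gas phase on the chair path, 30.5 kcal/mol, is lower than that on the boat path, 33.9 kcal/mol. With the energies refined on those same geometries, from the boat path to the chair path the barrier in electronic energy above the reactant at its lowest located minimum at ωB97M-V/def2-TZVP//B3LYP-D3(BJ)/def2-SVP in the gas phase goes down by 4.6 kcal/mol, from 40.8 kcal/mol to 36.2 kcal/mol. The computed verdict on the fork is that the chair path is favoured over the boat path, of the paths computed.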